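What do the two sides of this step show, atom by atom, and where does the step stand in its class? In `C[C:4]#[N+:3][CH-:7]/[CH:9]=[C:1](/c1ccccc1Cl)[CH3:8]>>C/[CH:4]=[N:3]/[CH:7]=[CH:9]\[C:1](c1ccccc1Cl)=[CH2:8]`, the nitrile carbon C4 bears a methyl group and is triply bonded to N3, while C8 is a methyl carbon on C1, and C1 also bears a phenyl ring with a chlorine ortho to the point of attachment. As drawn, from left to right, this step is a [1,6] shift of hydrogen from a methyl group, cis to the dipole on the far carbon of the vinyl group, to the nitrile carbon of a C-vinyl nitrile ylide, giving a 2-azatriene.

The reactant is a nitrile ylide with formal charges on two neighbouring atoms: plus on N3 and minus on C7. C7 bears one hydrogen and is joined to C9, and C9, also with one hydrogen, is double-bonded to C1. The two reacting carbons, C4 and C8, stand at the two ends of a six-atom chain: C4, N3, C7, C9, C1, C8. The product is an open-chain azatriene with no formal charges. H8-C4 is the new bond and H8-C8 is gone: H8 passes from C8 to C4. C4 then bears the methyl group, the former H8 and a double bond to N3. C8-C1 rises to a double bond, which makes C8 a methylene end. C9-C7 rises to a double bond, and C1-C9 drops to a single bond.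

Reaction energies are differences between the reactant and the product, each at its lowest located minimum; the geometries come from B3LYP-D3(BJ)/def2-SVP and stay the same at both levels; the energies are electronic, in the gas phase. For this step the calculation gives a reaction energy of -21.2 kcal/mol at B3LYP-D3(BJ)/def2-SVP and of -26.6 kcal/mol at ωB97M-V/def2-TZVP: a shift of -5.4 kcal/mol. Within the class, over 166 counted steps, the shift has its median at -4.0 kcal/mol; -5.5 kcal/mol to -2.6 kcal/mol holds eight of ten; this step is among those counted and lies inside that span. On a further step of the class, take 4.0 kcal/mol off its reaction energy at B3LYP-D3(BJ)/def2-SVP to estimate the one at ωB97M-V/def2-TZVP, with a margin of 1.5 kcal/mol, as far as that span reaches from the median; it is the shift's spread that the margin measures: how near either level comes to the true value is another matter. Worked on this step, -21.2 kcal/mol less 4.0 kcal/mol makes -25.2 kcal/mol; the calculation at ωB97M-V/def2-TZVP has -26.6 kcal/mol; the two values lie 1.4 kcal/mol apart, inside the margin; if the 4.0 kcal/mol is left out, the gap comes to 5.4 kcal/mol.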